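What stands on or beside the atoms that react? The step as drawn is `C1CC1[C:5]([CH:6]=[CH2:8])=[CH2:4].FC(F)[CH:7]=[O:1]>>FC(F)[C@H:7]1[CH2:8][CH:6]=[C:5](C2CC2)[CH2:4][O:1]1`. A cyclopropyl group sits on C5, the carbon joined to the methylene end C4, and a difluoromethyl group sits on the aldehyde carbon C7.

As drawn, from left to right, this step is a hetero-Diels-Alder reaction of a diene with a heterodienophile.

What must change? C8-C7 and C4-O1 form, so two bonds form. C6-C5 rises to a double bond, and C7-O1, C4-C5 and C6-C8 drop to single bonds. The saddle point at issue is the exo one, and its reacting atoms form a ring of six atoms.

What should the barrier depend on? The forecaster reasoned that the difluoromethyl group would make C7 a stronger electrophile. It reasoned that the cyclopropyl group on C5 would make C8 electron-rich, which is probably mistaken, as a donor on C5 mainly enriches C4. The forecaster pictured uneven bonding with some zwitterionic character, and it thought that this would lower the barrier.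

And the end of the step? The forecaster reasoned that two pi bonds would be traded for two sigma bonds. It thought the strong carbonyl pi bond would keep the energy released smaller than in an all-carbon case, but it expected the new carbon-oxygen sigma bond to be strong too. The step should then run clearly downhill.

Which number counts as the barrier? A convention has to come first: unless something else is named, barriers are counted from the separated molecules and given in electronic energy, in the gas phase, at ωB97M-V/def2-TZVP//B3LYP-D3(BJ)/def2-SVP. On that footing the saddle point stands at a barrier of 20.5 kcal/mol at ωB97M-V/def2-TZVP//B3LYP-D3(BJ)/def2-SVP in the gas phase, in electronic energy, above the separated molecules.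

The blind forecast of 21.0 kcal/mol for the barrier in electronic energy above the separated molecules at ωB97M-V/def2-TZVP//B3LYP-D3(BJ)/def2-SVP in the gas phase turned out 0.5 kcal/mol too high, which counts as a hit.

Is the bare electronic energy enough? With zero-point energy the calculation arrives at a barrier of 22.4 kcal/mol at ωB97M-V/def2-TZVP//B3LYP-D3(BJ)/def2-SVP in the gas phase, in electronic energy with zero-point energy, above the separated molecules. Enthalpy brings a barrier of 21.5 kcal/mol at ωB97M-V/def2-TZVP//B3LYP-D3(BJ)/def2-SVP in the gas phase, in enthalpy, above the separated molecules. The harmonic treatment yields a barrier of 35.8 kcal/mol at ωB97M-V/def2-TZVP//B3LYP-D3(BJ)/def2-SVP in the gas phase, in free energy (harmonic, 1 atm), above the separated molecules. Treating the low modes after Grimme yields a barrier of 36.5 kcal/mol at ωB97M-V/def2-TZVP//B3LYP-D3(BJ)/def2-SVP in the gas phase, in free energy (low modes after Grimme, 1 atm), above the separated molecules.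

What of the reference state? The standard state of a free energy for dissolved molecules is a fixed concentration of unit molarity, in place of a fixed pressure. On that state the harmonic figure is a barrier of 33.9 kcal/mol at ωB97M-V/def2-TZVP//B3LYP-D3(BJ)/def2-SVP in the gas phase, in free energy (harmonic, 1 M), above the separated molecules. With the Grimme low modes on that same state, the figure is a barrier of 34.6 kcal/mol at ωB97M-V/def2-TZVP//B3LYP-D3(BJ)/def2-SVP in the gas phase, in free energy (low modes after Grimme, 1 M), above the separated molecules.

Does the barrier stay put when the method changes? With the saddle point and the minima on both sides kept as optimised at B3LYP-D3(BJ)/def2-SVP, the barrier in electronic energy above the separated molecules in the gas phase comes to 12.9 kcal/mol at B3LYP-D3(BJ)/def2-SVP, 18.4 kcal/mol at M06-2X/6-311+G(d,p), 15.3 kcal/mol at PBE0-D3(BJ)/def2-TZVP and 20.5 kcal/mol at ωB97M-V/def2-TZVP. How far does each method move from the level of the geometry? Going from B3LYP-D3(BJ)/def2-SVP to M06-2X/6-311+G(d,p)//B3LYP-D3(BJ)/def2-SVP, in electronic energy in the gas phase, raises the barrier, counted from the separated molecules, by 5.5 kcal/mol. Going from B3LYP-D3(BJ)/def2-SVP to PBE0-D3(BJ)/def2-TZVP//B3LYP-D3(BJ)/def2-SVP, in electronic energy in the gas phase, raises the barrier, counted from the separated molecules, by 2.4 kcal/mol.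

Where does the step lead? The path has a reaction energy of -30.6 kcal/mol at ωB97M-V/def2-TZVP//B3LYP-D3(BJ)/def2-SVP in the gas phase, in electronic energy, between the minima at the two ends of the path. The calculation finds a reaction energy of -28.4 kcal/mol at B3LYP-D3(BJ)/def2-SVP in the gas phase, in electronic energy, between the minima at the two ends of the path. The step shows a reaction energy of -35.0 kcal/mol at ωB97M-V/def2-TZVP//B3LYP-D3(BJ)/def2-SVP in the gas phase, in electronic energy, between the separate, relaxed molecules of the two sides.

The blind forecast of -21.0 kcal/mol for the reaction energy in electronic energy between the separate, relaxed molecules of the two sides at ωB97M-V/def2-TZVP//B3LYP-D3(BJ)/def2-SVP in the gas phase turned out 14.0 kcal/mol too high.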